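In `C[N+:5](C)([O-:4])[CH2:9][C:8]#[C:6]c1cccc(F)c1>>C[N:5](C)[O:4][C:6](c1cccc(F)c1)=[C:8]=[CH2:9]`, the nitrogen N5 carries two methyl groups, the oxygen O4 and the methylene carbon C9, and C9 is joined to the alkyne carbon C8. The step drawn here, read from left to right, is a [2,3] shift of propargylamine N-oxides to O-allenyl hydroxylamines. The reactant is an amine oxide with a formal positive charge on N5 and a formal negative charge on O4. The other alkyne carbon, C6, bears a phenyl group with a fluorine meta to C6. The product `[CH2:9]=[C:8]=[C:6]([O:4][N:5](C)C)c1cccc(F)c1` is an allene: C9 is a terminal methylene, C8 is the middle carbon, and C6 is the substituted end, bearing the aryl group and O4. The bond C6-O4 forms, linking the oxygen to the aryl-bearing alkyne carbon, and C9-N5 breaks, detaching the nitrogen from the methylene carbon. C8-C9, drawn single in the reactant, rises to a double bond. C6-C8 is drawn triple in the reactant and double in the product. N5 and O4 carry no formal charge in the product, where O4 joins C6 to the dimethylamino nitrogen N5. One level serves throughout, B3LYP-D3(BJ)/def2-SVP, and the energies are electronic; the geometries are those optimised in the gas phase, and a solvent model enters by single-point energies on them; barriers are heights above the reactant at its lowest located minimum. In a conductor-like polarizable continuum model of acetonitrile this step's barrier is 16.5 kcal/mol; in the SMD (solvation model based on density) continuum model of acetonitrile it is 14.9 kcal/mol, a shift of -1.6 kcal/mol with the change of model. Looking at all 36 counted steps of this class, the barrier shifts by a median of -1.1 kcal/mol, in eight of ten steps by -1.7 kcal/mol to -0.8 kcal/mol; this step belongs to those counted and lies within that span. Where a further step of this class comes in, its barrier in the conductor-like model of acetonitrile less 1.1 kcal/mol stands for the one in the SMD model of acetonitrile, plus or minus 0.6 kcal/mol, the farthest that the span runs from its median; the margin speaks of the shift alone and leaves open whether either model is right; with 0.6 kcal/mol of margin on 1.1 kcal/mol, eight cases of ten share the sign of the shift, while its size runs from -1.7 kcal/mol to -0.8 kcal/mol: which way is settled, how far is not. On the present step 16.5 kcal/mol less 1.1 kcal/mol comes out at 15.4 kcal/mol, beside 14.9 kcal/mol computed in the SMD model of acetonitrile; the gap, 0.5 kcal/mol, lies inside the margin; had nothing been taken off, 1.6 kcal/mol would lie between the two. On the same geometries the more reliable ωB97M-V/def2-TZVP puts this step's gas-phase barrier 9.5 kcal/mol higher than B3LYP-D3(BJ)/def2-SVP does.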